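In the reaction `O=[C:5]=[CH2:1].C[CH:3](C)[CH:6](O)[OH:8]>>O[CH:6]=[O:8].C[CH:3](C)[C:5](=O)[CH3:1]`, the central carbon C5 of `[CH2:1]=[C:5]=O` carries a doubly bonded oxygen and is doubly bonded in turn to the methylene end C1. The second partner, `C[CH:3](C)[CH:6](O)[OH:8]`, has its reacting centre at C6. That carbon bears two hydroxyl groups, one of them O8 with its hydrogen H8, and it also bears an isopropyl group through that group's central carbon C3. The products as drawn are `[O:8]=[CH:6]O`, in which C6 keeps its other hydroxyl group, and `[CH3:1][C:5](=O)[CH:3](C)C`, in which C5 bears the isopropyl group and C1 has become a methyl group. A comparison of the two sides shows that two bonds form, H8-C1 and C3-C5, and two break, O8-H8 and C6-C3. C6-O8 rises to a double bond and C1-C5 drops to a single bond. The isopropyl group thus passes from C6 to C5, and H8 passes from O8 to C1. The reacting atoms C1, C5, C3, C6, O8 and H8 form a ring of six atoms at the transition state.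

From the structures one would expect the isopropyl shift to be the costly part of the step, because a saturated carbon would have to bond partially to two centres at once with poor overlap. The forecaster thought C6 would give little extra push. It reasoned that C5 would be strongly electrophilic and that C1 would be a natural acceptor of a proton. The forecaster concluded that the carbon transfer would dominate the cost, which would put the barrier well above that of an ordinary hydrogen-transfer process. The sequence was expected to start on the carbon side. The forecaster pictured C3 being delivered to C5 as C6-C3 loosened. Enolate character at C1 and oxocarbenium character at C6 should build up in that phase. O8 should then release H8 to the now basic C1, so the C6-C3 change should come first and the H8-C1 change last. Such a path should run in two stages through a single transition state. The forecaster concluded that the transition state would be central, since the C3 migration should be advanced with the hydrogen still on O8.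

The calculation follows the ring from the reactant end to the product end. The level is B3LYP-D3(BJ)/def2-SVP in the gas phase and the energies are given in electronic energy, unless something else is named; a barrier is counted from the complex of the two partners. Bond orders are Wiberg bond orders in the IAO basis and charges are IAO charges. The atoms to watch are those of the gaps H8-C1 and C3-C5, which must close, and of the bonds O8-H8 and C6-C3, which must break. 3% into the stretch of the path in which the bonds change, the electronic energy at B3LYP-D3(BJ)/def2-SVP in the gas phase stands at 25.6 kcal/mol above the complex of the two partners; H8-C1 is 1.94 Å long (bond order 0.07), C3-C5 is 2.44 Å long (0.06), O8-H8 is 0.98 Å long (0.79), C6-C3 is 1.70 Å long (0.88).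

Which point of the path marks the top of the climb? The transition state lies at 54% of the stretch of the path in which the bonds change. Its height comes out as a barrier of 56.5 kcal/mol in electronic energy above the complex of the two partners at B3LYP-D3(BJ)/def2-SVP in the gas phase. Beside it stands a barrier of 66.3 kcal/mol in electronic energy above the complex of the two partners at ωB97M-V/def2-TZVP//B3LYP-D3(BJ)/def2-SVP in the gas phase. The blind forecast of 42.0 kcal/mol for the barrier in electronic energy above the complex of the two partners at B3LYP-D3(BJ)/def2-SVP in the gas phase lies 14.5 kcal/mol under the calculated value. For the location of the saddle point, the blind forecast that the transition state would be central does not hold: judged by how far the bond changes have come, the transition state is early. Bond by bond, at the transition state, C3-C5 is further along than H8-C1. At the transition state, H8-C1 is less advanced than C6-C3, and at the transition state, O8-H8 is less advanced than C6-C3.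

Do the bonds change together or one after the other? C6-C3 reaches half of its change at 47% of the stretch of the path in which the bonds change, and H8-C1 reaches half of its change at 64% of that stretch. The blind forecast that C6-C3 would change before H8-C1 along the path has the numbers leaning in its favour: they put C6-C3 ahead, though not by enough on every measure for a firm call. On the hydrogen side of the ring, along the path O8-H8 and H8-C1 change together. Now the shape of the path. The blind forecast that the path would run in two stages does not hold: the path runs in one stage.

Beyond the saddle point the eye turns to H8 and C3, the two atoms that change partners. 75% into the stretch of the path in which the bonds change, the electronic energy at B3LYP-D3(BJ)/def2-SVP in the gas phase stands at 29.2 kcal/mol above the complex of the two partners; H8-C1 is 1.12 Å long (bond order 0.77), C3-C5 is 1.94 Å long (0.70), O8-H8 is 1.61 Å long (0.10), C6-C3 is 2.40 Å long (0.09). The point at 75% of that stretch is not the path's end: its energy stands 63.6 kcal/mol above the minimum at the product end of the path. The calculation gives a -34.4 kcal/mol reaction energy in electronic energy between the minima at the two ends of the path at B3LYP-D3(BJ)/def2-SVP in the gas phase.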